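In the reaction as drawn, `[H]/[N:6]=[N:1]/N(C)[O:7][C:9](N)=O>>[H]/[N:6]=[N+:1](/N(C)[O-:7])[C:9](N)=O`, a carbonyl carbon bearing an amino group sits on O7, and a nitrogen bearing a methyl group stands next to both O7 and N1. The class of this step gathers steps that start from one molecule, drawn from two public data sets and recomputed at one level, in each of which, as here, a carbon-nitrogen bond forms and a carbon-oxygen bond breaks. Membership goes by the changing bonds and by which of them share an atom, not by what else the molecule bears; the largest member has 10 non-hydrogen atoms.

The reactant `[H]/[N:6]=[N:1]/N(C)[O:7][C:9](N)=O` is an open chain and carries no formal charge. At its end stands N6, which bears one hydrogen and is double-bonded to N1. N1 is singly bonded to the methyl-bearing nitrogen, and that nitrogen is singly bonded to O7. O7 links it to C9, and these atoms make up a carbamate unit attached through its oxygen. N1 and O7 are thus separated by one atom in the chain. Of the reacting atoms, C9 is the only carbon. One bond forms and one breaks: C9-N1 forms and C9-O7 breaks. The carbonyl carbon, with its amino group and its oxygen, passes from O7 to N1 within the one molecule. In the product `[H]/[N:6]=[N+:1](\[C:9](N)=O)N(C)[O-:7]`, the new bond gives N1 a third neighbour and a formal positive charge, C9 bears N1 in place of O7, and O7, now bonded to the methyl-bearing nitrogen alone, carries a formal negative charge.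

Both barriers count from the minimum at the reactant end of the path, at B3LYP-D3(BJ)/def2-SVP, with geometries and harmonic frequencies of that level, as an ideal gas at 298.15 K and 1 atm; in this class one molecule passes through the saddle point. The Gibbs free energy of activation is the electronic barrier plus the changes in zero-point energy and thermal enthalpy, plus the entropy term, which is minus the temperature times the change in entropy. This step has an electronic barrier of 42.2 kcal/mol; in free energy it stands at 41.0 kcal/mol: a correction of -1.2 kcal/mol. 111 steps of the class are counted: their median correction is -1.6 kcal/mol, and four of five run from -2.4 kcal/mol to -0.5 kcal/mol; this step's correction lies inside that range. Taking 1.6 kcal/mol off the electronic barrier of each of these steps gave the one in free energy to within 1.1 kcal/mol in at least four cases in five: the margin to keep. The rule's answer for this step is 40.6 kcal/mol, the calculated barrier 41.0 kcal/mol; they part by 0.4 kcal/mol: inside the margin.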